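Both reactants, `C[n:2]1[n:7][cH:9][n:8][n:4]1` and `COc1ccc(-[n:2]2[n:7][cH:9][n:8][n:4]2)cc1`, are five-membered rings of four nitrogens and one carbon, and they differ in one place: the group on N2. One member carries a methyl group there; the other carries a 4-methoxyphenyl group, joined to N2 through a ring carbon, with the methoxy group para to that carbon. C9 bears a hydrogen in both. The change therefore sits directly on a reacting atom, as the labelled reaction of the methyl member shows: `C[n:2]1[n:7][cH:9][n:8][n:4]1>>C[N-:2][N+:7]#[CH:9].[N:8]#[N:4]`. Two bonds break, C9-N8 and N2-N4. N4 and N8 leave as dinitrogen, `N#N`, and the other three ring atoms stay behind as an open chain, drawn with a formal negative charge on N2 and a formal positive charge on N7.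

The forecaster reasoned that N2 would build up negative charge as its bond to N4 went. It thought that an aryl ring on N2 could take up that charge by delocalization, and that the whole open chain would conjugate with the ring. A methyl group would give only weak help. The forecaster granted that the aryl group would also conjugate with the intact ring of the reactant, but it judged that the transition state would benefit more. It expected the 4-methoxyphenyl member to have the lower barrier, and it also guessed the gap between the two.

Unless something else is named, an energy here is an electronic energy at ωB97M-V/def2-TZVP on geometries from B3LYP-D3(BJ)/def2-SVP in the gas phase, and a barrier is counted from the reactant at its lowest located minimum. The blind forecast that the 4-methoxyphenyl member would have the lower barrier holds: the barrier in electronic energy above the reactant at its lowest located minimum at ωB97M-V/def2-TZVP//B3LYP-D3(BJ)/def2-SVP in the gas phase for the methyl member, 52.8 kcal/mol, is higher than that for the 4-methoxyphenyl member, 49.2 kcal/mol. As to the size of the gap, the blind forecast of 3.0 kcal/mol for the gap by which the 4-methoxyphenyl member would lie below the other, both barriers taken in electronic energy above the reactant at its lowest located minimum at ωB97M-V/def2-TZVP//B3LYP-D3(BJ)/def2-SVP in the gas phase, came out 0.6 kcal/mol too small, which counts as a hit. In the calculation, the barrier in electronic energy above the reactant at its lowest located minimum at ωB97M-V/def2-TZVP//B3LYP-D3(BJ)/def2-SVP in the gas phase of the methyl member lies 3.6 kcal/mol above that of the 4-methoxyphenyl member.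

Now to the transition state of each member. The group stands on N2. The bond to ask about next is N2-N4, and then C9-N8, along with the charges on the atoms of these two bonds and how evenly the two bonds change. The charges are IAO charges and the bond orders are of Wiberg's kind, in the IAO basis, at B3LYP-D3(BJ)/def2-SVP. The two members are about the same in the mean share of their change in bond order that the two breaking bonds have made, the charge on C9, the charge on N2, the charge on N4, the charge on N8 and the synchronicity, all at the transition state. As for the position of the saddle point on the path, the transition state is late in both members.

At the end of the step, where dinitrogen has separated from the open chain, the reaction energy in electronic energy between the separate, relaxed molecules of the two sides at ωB97M-V/def2-TZVP//B3LYP-D3(BJ)/def2-SVP in the gas phase for the 4-methoxyphenyl member, 22.9 kcal/mol, is lower than that for the methyl member, 26.7 kcal/mol. Finally, the barrier in electronic energy above the reactant at its lowest located minimum at B3LYP-D3(BJ)/def2-SVP in the gas phase for the 4-methoxyphenyl member, 41.2 kcal/mol, is lower than that for the methyl member, 45.8 kcal/mol.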